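Notes for later, groups at the reacting atoms as drawn, in `c1ccc([C:9]2=[N:8][C@@H:1](c3ccco3)[CH2:5]2)cc1>>c1ccc([C:9](/[N:8]=[CH:1]/c2ccco2)=[CH2:5])cc1`: a phenyl group sits on C9, a furan ring sits on C1, C5 carries two hydrogens and nothing else, and N8 carries no substituent at all. C1 also has one hydrogen, and it is the stereocentre of the reactant. The furan ring is attached to C1 through the ring carbon next to the furan oxygen. The reactant holds one four-membered ring, made of one nitrogen and three carbons, with the phenyl ring and the furan ring hanging off it as substituents. The product is an open chain with no four-membered ring in it. As drawn, from left to right, this step is a four-electron ring opening of a 1-azetine.

Walk round the ring of the reactant, then. C9 is joined to N8 by a double bond, N8 to C1 by a single bond, C1 to C5 by a single bond, and C5 back to C9 by a single bond. So C5-C1 is the ring bond that shares no atom with C9-N8, the double bond of the reactant.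

Now the bookkeeping, one bond at a time. C5-C1 breaks, and it is the one bond that is lost outright. Nothing new forms between atoms that were unbonded in the reactant, since the three remaining links of the ring all stay in place. C5-C9 rises to a double bond. N8-C1 rises to a double bond. C9-N8 drops to a single bond. The double bond of the ring is thus replaced by two double bonds, one at each side of N8, and the chain reads C5, C9, N8, C1 from end to end.

What the groups look like in the product: C5 is now a terminal methylene carbon. C9 is an inner carbon of the chain and still has the phenyl group. C1 is the other end of the chain and still has its hydrogen and the furan ring, but as a carbon of a double bond it is no longer a stereocentre. N8 stands between C9 and C1, still with no substituent.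

How far a bond has come means the share that it has made of its change in Wiberg bond order between the path's two ends; energies are electronic, at B3LYP-D3(BJ)/def2-SVP, in the gas phase, counted from the minimum at the reactant end of the path. 25.9 kcal/mol is the barrier, -8.6 kcal/mol the reaction energy. The saddle point in numbers: C5-C1 2.10 Å (bond order 0.55). The 284 steps of its class, computed alike, have a median of 46% for how far the breaking bond has come at the saddle point, and eight of ten lie between 44% and 50%; here it is 46%: this step lies inside that span. Cut in two at their median reaction energy, -6.2 kcal/mol, these steps part so: the more downhill half has its saddle points at a median of 45%, the other half at 47%: in this class the bonds have come less far at the saddle points of the more downhill steps; this step is of the more downhill half. Its class beside two others computed alike, in the order of their median reaction energies; each gives that median and the median of how far the bonds have come at the saddle points: a 1,3-dipolar cycloaddition of a nitrile imine to an alkene, 273 steps: -56.0 kcal/mol, 23%; a four-electron ring opening of a 2H-oxete, 209 steps: -27.6 kcal/mol, 48%; this step's class, 284 steps: -6.2 kcal/mol, 46%. Eight of ten or more of the steps of this step's class keep within 4 points of its median; allow for as much on a next step of the class; less far the more downhill that next step is.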